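The forecaster could see the structures, the bonds that change, the level and the medium; it could see no number of the calculation. So we begin at the board with the same drawing, and we keep the numbers off it for the moment: `CC[N:1]=[N+:2]=[N-:6].C[C:9](C1CC1)=[CH2:8]>>CC[N:1]1[N:2]=[N:6][CH2:8][C@:9]1(C)C1CC1`.

The step drawn here, read from left to right, is a 1,3-dipolar cycloaddition of an azide to an alkene.

Partner A is `CC[N:1]=[N+:2]=[N-:6]`, which bears N1, N2 and N6, and partner B is `[CH2:8]=[C:9](C)C1CC1`, which bears C8 and C9.

Let us read the drawing slowly. N1 carries the ethyl group, N2 stands in the middle of the azide and N6 is its terminal nitrogen. C8 is the methylene end of the alkene, and C9 carries a methyl group and a cyclopropyl ring. Two bonds form, N1-C9 and N6-C8. If we walk around the product from N1 to N2, on to N6, on to C8, on to C9 and back to N1, we count a five-membered ring. C9-C8 drops to a single bond, and N1-N2 drops to a single bond as well.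

Now we follow the reasoning made from this drawing alone. The forecaster reasoned that the methyl and cyclopropyl groups on C9 would release electrons. It reasoned that C9 would best support a developing positive charge. The forecaster expected forming bonds of unequal length because of that polarisation and the two substituents on C9. It expected N6-C8 at the methylene end to be the shorter of the two, and it expected N1-C9 at the quaternary centre to trail. The forecaster judged both distances to be still distant from final single-bond lengths, so it concluded that the transition state would be early.

The barrier came next in that reasoning. The forecaster argued that azide additions to alkenes would be intrinsically slow. It reasoned that two separate molecules should also pay an entropic cost at room temperature on joining. The forecaster thought the releasing groups on the alkene would lower the barrier somewhat, and it thought the substituents at C9 would largely cancel that gain. The forecaster concluded that these effects would leave one figure for the free-energy barrier.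

Now we put the calculation on the board, one question at a time. The optimised saddle point carries a single imaginary frequency of 376i cm-1, and along the path the bonds change in one stage. How long are the two new contacts there? We take the methylene end, where the calculation has N6-C8 measuring 2.12 Å at the transition state. The forecast of 2.15 Å for N6-C8 came out 0.03 Å too long, which counts as a hit. At the carbon with the two substituents the structure has N1-C9 measuring 2.20 Å. The forecast of 2.35 Å for N1-C9 came out 0.15 Å too long, which counts as a hit. For scale, the product has N1-C9 measuring 1.49 Å at the product end of the path and N6-C8 measuring 1.48 Å.

Lengths alone leave us short of a measure of bonding, and here the bond orders are of Wiberg's kind, in the IAO basis and the charges are IAO charges, at B3LYP-D3(BJ)/def2-SVP. With that measure in hand, the saddle point has a bond order of 0.28 for N1-C9 at the transition state and a bond order of 0.38 for N6-C8. Among the bonds the partners bring with them, we write down a bond order of 1.51 for C9-C8, a bond order of 1.43 for N1-N2 and a bond order of 2.07 for N2-N6. How far have the new bonds come? N1-C9 has covered 30% of the way to its product bond order, and N6-C8 has covered 38% of the way to its product bond order. The two forming bonds have made 34% of their change in bond order on average. The blind forecast that the transition state would be early holds: the transition state is early.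

We go back for a moment to the motion over the saddle point. In that mode, N1-C9 makes up 34% of the stretching of the two forming bonds in the imaginary mode, and N6-C8 makes up 66% of the stretching of the two forming bonds in the imaginary mode.

Which way does electron density travel between the partners? The frontier orbitals come in here: the gap from the HOMO of partner B to the LUMO of partner A at B3LYP-D3(BJ)/def2-SVP, 5.9 eV, is smaller than the gap from the HOMO of partner A to the LUMO of partner B at B3LYP-D3(BJ)/def2-SVP, 7.4 eV. At the saddle point, partner B has given up 0.08 e of charge at the transition state, and partner A has taken up 0.08 e of charge at the transition state.

Now we are ready for energies, and we fix the convention on the board: the level is ωB97M-V/def2-TZVP//B3LYP-D3(BJ)/def2-SVP in the gas phase, the energies are given in free energy (harmonic, 1 M) and a barrier is counted from the separated molecules, unless something else is named. The step as a whole comes with a -14.3 kcal/mol reaction energy in free energy (harmonic, 1 M) between the separate, relaxed molecules of the two sides at ωB97M-V/def2-TZVP//B3LYP-D3(BJ)/def2-SVP in the gas phase. What does it cost to reach the saddle point? Pulling the two partners into shape has its price, and the electronic distortion energy of partner A at B3LYP-D3(BJ)/def2-SVP in the gas phase, 21.7 kcal/mol, is larger than that of partner B, 8.1 kcal/mol. The 21.7 kcal/mol of electronic energy to distort partner A, the 8.1 kcal/mol of electronic energy to distort partner B and the electronic interaction energy of -16.1 kcal/mol between them add up to the barrier of 13.7 kcal/mol in electronic energy above the separated molecules at B3LYP-D3(BJ)/def2-SVP in the gas phase.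

That leaves the climb in free energy, the question the forecaster ended on. The calculation arrives at a barrier that comes to 31.7 kcal/mol in free energy (harmonic, 1 M) above the separated molecules at ωB97M-V/def2-TZVP//B3LYP-D3(BJ)/def2-SVP in the gas phase. The blind forecast of 29.0 kcal/mol for the barrier in free energy (harmonic, 1 M) above the separated molecules at ωB97M-V/def2-TZVP//B3LYP-D3(BJ)/def2-SVP in the gas phase came out 2.7 kcal/mol too low.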